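What sits on the reacting atoms here? You have the whole change in front of you: `[F:5][C:3][F:2].C[C:8]#[CH:1]>>C[C:8]1=[CH:1][C@:3]1([F:5])[F:2]`. The step drawn here, read from left to right, is an addition of a singlet carbene to an alkyne (a cyclopropene forms). Start with `[F:5][C:3][F:2]`: you see one carbon, C3, carrying the two fluorine atoms F5 and F2. Now turn to `C[C:8]#[CH:1]`. Which atoms meet C3? C1 and C8, the two ends of the triple bond. C1 bears one hydrogen, and C8 bears a methyl group. What does the drawing of the product, `C[C:8]1=[CH:1][C@:3]1([F:5])[F:2]`, add? C3-C1 forms, and C3-C8 forms. These two new bonds close a three-membered ring of C1, C8 and C3. And C1-C8? You find it drawn triple in the alkyne and double in the ring.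

As its zero a barrier has the separated molecules; the level is B3LYP-D3(BJ)/def2-SVP throughout, and the kind of energy is electronic; the geometries are those optimised in the gas phase, and a solvent model enters by single-point energies on them. In a conductor-like polarizable continuum model of acetonitrile this step's barrier is 7.8 kcal/mol; in the SMD (solvation model based on density) continuum model of acetonitrile it is 6.0 kcal/mol; that makes a shift of -1.8 kcal/mol. Taking the 95 counted steps of the class together, the median of the shifts is -1.9 kcal/mol, and -2.2 kcal/mol to -1.3 kcal/mol is the span of eight in ten; this step belongs to those counted and lies within that span. Where a further step of this class comes in, the estimate of the barrier in the SMD model of acetonitrile is the value in the conductor-like model of acetonitrile less 1.9 kcal/mol, plus or minus 0.6 kcal/mol (so far does the span reach from its median); the margin tells how well the one model's barrier can stand in for the other's, nothing on either model's accuracy. For the step at hand, 7.8 kcal/mol less 1.9 kcal/mol gives 5.9 kcal/mol; in the SMD model of acetonitrile the calculation finds 6.0 kcal/mol, a distance of 0.1 kcal/mol, inside the margin; had nothing been taken off, 1.8 kcal/mol would lie between the two. On the same geometries the more reliable ωB97M-V/def2-TZVP puts this step's gas-phase barrier 7.2 kcal/mol higher than B3LYP-D3(BJ)/def2-SVP does.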